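`C[S@@:7]([CH2:3][C:9](c1cccc(F)c1)=[CH2:2])=[O:4]`

Sulfur S7 in the reactant of `C[S@@:7]([CH2:3][C:9](c1cccc(F)c1)=[CH2:2])=[O:4]>>C[S:7][O:4][CH2:2][C:9](c1cccc(F)c1)=[CH2:3]` carries a methyl group, the oxygen O4, drawn with a double bond, and the methylene carbon C3; next to C3 stands C9, which bears a meta-fluorophenyl ring and a double bond to the terminal methylene carbon C2. The step drawn here, read from left to right, is a [2,3]-sigmatropic rearrangement of an allylic sulfoxide or selenoxide (the Mislow-Evans type). The allyl unit of the left-hand molecule is the chain C3, C9, C2, attached to sulfur through C3. Each end of that chain is a methylene carbon with two hydrogens, and the aryl ring stands on the middle carbon C9. As drawn, S7 is a stereocentre with a defined configuration. The methyl group on S7 and the aryl ring on C9 lie outside the set of reacting atoms, and their bonds to S7 and C9 stay in place. Five bonds change: one forms, one breaks, and three change their order as drawn. C3-S7 breaks and C2-O4 forms, so the allyl unit becomes attached through oxygen at its other end. C9-C3 rises to a double bond, C2-C9 drops to a single bond, and S7-O4 drops to a single bond. At the transition state the reacting atoms form a ring of five atoms: C2, C9, C3, S7 and O4. In the product `[CH2:3]=[C:9]([CH2:2][O:4][S:7]C)c1cccc(F)c1`, S7 bears two atoms, the methyl carbon and O4, and carries no stereodescriptor, while C3 is now the terminal methylene carbon. Electronic energies in the gas phase, barriers from the reactant at its lowest located minimum; both levels on geometries from B3LYP-D3(BJ)/def2-SVP. The barrier of this step: 12.8 kcal/mol at B3LYP/def2-SVP; 12.2 kcal/mol at B3LYP-D3(BJ)/def2-SVP; the move, -0.6 kcal/mol. Among the 99 steps of its class computed alike the median move is -0.8 kcal/mol; between -1.5 kcal/mol and +0.1 kcal/mol lie eight of ten: this step lies inside that span. In eight of ten or more of these steps the class's median, added to the barrier at B3LYP/def2-SVP, gave the barrier at B3LYP-D3(BJ)/def2-SVP to within 0.9 kcal/mol: on a next step of the class computed alike allow for that much. For this step too the sum came within the allowance: 12.0 kcal/mol, 0.2 kcal/mol from its barrier at B3LYP-D3(BJ)/def2-SVP; taken as it is, the barrier at B3LYP/def2-SVP misses that at B3LYP-D3(BJ)/def2-SVP by 0.6 kcal/mol; this step is one of the 99 steps counted. With the geometries unchanged, a better level, ωB97M-V/def2-TZVP, gives this step a barrier of 24.9 kcal/mol.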